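Three bonds change in `Cl[Si:8]Cl.C[SiH:5](C)c1c(F)c(F)c(F)c(F)c1F>>C[Si:5](C)(c1c(F)c(F)c(F)c(F)c1F)[SiH:8](Cl)Cl`: Si8-Si5 and Si8-H5 form, and Si5-H5 breaks. As drawn, from left to right, this step is an insertion of a silylene into the Si-H bond of a hydrosilane.

Read off the structures, Si8 has two bonds on the left, one to each chlorine, and four on the right, where Si5 and H5 are its new partners. Si5 carries two methyl groups and a benzene ring bearing five fluorine atoms on both sides of the arrow, and it has four bonds on both sides. H5 is bonded to Si5 on the left and to Si8 on the right.

The saddle point between these two sides and the minima on both sides were optimised at B3LYP-D3(BJ)/def2-SVP, in gas phase. Every other level enters as a single point on those geometries. Two questions stand open at each level: how high is the barrier, and how much energy separates the two sides of the arrow?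

Take the level of the geometries themselves. Unless something else is named, barriers are counted from the separated molecules and given in electronic energy, in the gas phase, at B3LYP-D3(BJ)/def2-SVP. In the calculation, the step has a barrier that comes to 13.6 kcal/mol above the separated molecules, in electronic energy at B3LYP-D3(BJ)/def2-SVP in the gas phase. What of the product side? Between `Cl[Si]Cl` with `C[SiH](C)c1c(F)c(F)c(F)c(F)c1F` and `C[Si](C)(c1c(F)c(F)c(F)c(F)c1F)[SiH](Cl)Cl`, the calculation finds a reaction energy of -37.3 kcal/mol between the separate, relaxed molecules of the two sides, in electronic energy at B3LYP-D3(BJ)/def2-SVP in the gas phase.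

Now the questions go to ωB97M-V/def2-TZVP. What does the saddle point come to there? The single points return a barrier that comes to 15.0 kcal/mol above the separated molecules, in electronic energy at ωB97M-V/def2-TZVP//B3LYP-D3(BJ)/def2-SVP in the gas phase. And the two sides of the arrow? For them the single points yield a reaction energy of -33.1 kcal/mol between the separate, relaxed molecules of the two sides, in electronic energy at ωB97M-V/def2-TZVP//B3LYP-D3(BJ)/def2-SVP in the gas phase. What is the shift in the barrier? From B3LYP-D3(BJ)/def2-SVP to ωB97M-V/def2-TZVP//B3LYP-D3(BJ)/def2-SVP the barrier, counted from the separated molecules, rises by 1.4 kcal/mol; both barriers are in electronic energy in the gas phase.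

The remaining level is ωB97X-D/6-311+G(d,p), and the same questions apply. How high is the saddle point? These single points give a barrier that comes to 14.4 kcal/mol above the separated molecules, in electronic energy at ωB97X-D/6-311+G(d,p)//B3LYP-D3(BJ)/def2-SVP in the gas phase. What separates the two sides? Here the computed answer is a reaction energy of -37.1 kcal/mol between the separate, relaxed molecules of the two sides, in electronic energy at ωB97X-D/6-311+G(d,p)//B3LYP-D3(BJ)/def2-SVP in the gas phase. What is the shift in the barrier this time? From B3LYP-D3(BJ)/def2-SVP to ωB97X-D/6-311+G(d,p)//B3LYP-D3(BJ)/def2-SVP the barrier, counted from the separated molecules, moves by 0.8 kcal/mol: the two values count as about the same; both barriers are in electronic energy in the gas phase.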